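I start with the drawing: `COC(=O)[C:6]1=[CH:4]C[CH:5]=[CH:7]1.FC(F)[CH:9]=[O:8]>>COC(=O)[C:6]1=[CH:7][C@@H:5]2C[C@H:4]1[C@@H:9](C(F)F)[O:8]2`. The forecaster reasoned that a polar carbonyl would not close its two new bonds evenly. I pause the forecaster there and read the structures.

The step drawn here, read from left to right, is a hetero-Diels-Alder reaction of a diene with a heterodienophile. Partner A is `COC(=O)[C:6]1=[CH:4]C[CH:5]=[CH:7]1`, which bears C4, C5, C6 and C7, and partner B is `[O:8]=[CH:9]C(F)F`, which bears O8 and C9.

The ring of partner A has five atoms. C4 and C5 are the two ends of its diene, and a methylene carbon joins them. The ester group stands on C6. The difluoromethyl group stands on C9. Two bonds form: C4-C9 and C5-O8. C6-C7 rises to a double bond. C4-C6 and C7-C5 each drop to a single bond. C9-O8 drops to a single bond too. That much I can commit to from the drawing alone.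

Now back to the forecaster. It reasoned that the carbon end of the carbonyl would be the electrophilic site. It reasoned that C4 would reach that site first. The oxygen end should close late. The forecaster expected the difluoromethyl group to make C9 a better acceptor and to ease the barrier. It expected the ester group to blunt the diene and to cancel part of that gain. The locked ring should spare the diene any conformational penalty. The forecaster expected the barrier to stand a little below that of an unactivated carbonyl partner. For the geometry, the forecaster expected C4-C9 to be the advanced bond. It expected C5-O8 to lag behind. The forecaster weighed the one bond against the other and judged the transition state central overall.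

Now the calculation takes over, and I fix the convention before I touch an energy. What follows is electronic energy at ωB97M-V/def2-TZVP on geometries from B3LYP-D3(BJ)/def2-SVP in the gas phase, with each barrier counted from the separated molecules, wherever nothing else is named.

I take the two ends of the path first. Between the two sides stands a reaction energy of -18.4 kcal/mol between the separate, relaxed molecules of the two sides, in electronic energy at ωB97M-V/def2-TZVP//B3LYP-D3(BJ)/def2-SVP in the gas phase.

Now the climb itself. With the saddle point and the minima on both sides kept as optimised at B3LYP-D3(BJ)/def2-SVP, the barrier in electronic energy above the separated molecules in the gas phase comes to 10.1 kcal/mol at B3LYP-D3(BJ)/def2-SVP, 16.7 kcal/mol at M06-2X/def2-TZVP, 7.3 kcal/mol at PBE0-D3(BJ)/def2-SVP, 11.8 kcal/mol at PBE0-D3(BJ)/def2-TZVP and 16.0 kcal/mol at ωB97M-V/def2-TZVP. The blind forecast of 21.0 kcal/mol for the barrier in electronic energy above the separated molecules at ωB97M-V/def2-TZVP//B3LYP-D3(BJ)/def2-SVP in the gas phase was 5.0 kcal/mol too high.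

What does the saddle point cost each molecule? The calculation charges 19.7 kcal/mol of electronic energy to distort partner A into its transition-state shape at B3LYP-D3(BJ)/def2-SVP in the gas phase. For the other molecule it charges 17.2 kcal/mol of electronic energy to distort partner B into its transition-state shape at B3LYP-D3(BJ)/def2-SVP in the gas phase. Once distorted, the two meet with an electronic interaction energy of -26.9 kcal/mol between the two distorted partners at the transition state at B3LYP-D3(BJ)/def2-SVP in the gas phase.

Next, the geometry. The path is the exo one, and the reacting atoms form a ring of six atoms at the transition state. I set my yardstick at the end of the path, with C4-C9 measuring 1.56 Å at the product end of the path and C5-O8 measuring 1.46 Å.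

I go bond by bond through the saddle point. The carbon-carbon contact comes first, with C4-C9 measuring 1.93 Å at the transition state. The forecast of 2.05 Å for C4-C9 was 0.12 Å too long, which counts as a hit. The carbon-oxygen contact comes next, with C5-O8 measuring 2.20 Å. The forecast of 2.35 Å for C5-O8 was 0.15 Å too long, which counts as a hit.

Lengths are one measure, and I want a second one. By bond order is meant the Wiberg bond order in the IAO basis, by charge the IAO charge, at B3LYP-D3(BJ)/def2-SVP. The saddle point carries C4-C9 with a bond order of 0.51 at the transition state and C5-O8 with a bond order of 0.27. The old framework stands at C6-C7 with a bond order of 1.40 and C9-O8 with a bond order of 1.43.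

How far have the new bonds come? C4-C9 has covered 53% of the way to its product bond order. C5-O8 has covered 30% of the way to its product bond order. C4-C9 is further along than C5-O8 at the transition state. Along the path the bonds change in one stage. On average the two forming bonds stand at 42% of their change in bond order at the transition state. The blind forecast that the transition state would be central holds: the transition state is central.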